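`Fc1c(F)c(F)c([N:7]=[N+:2]=[N-:8])c(F)c1F.C1C[CH:5]=[CH:4]O1`

Which bonds have to be made and broken here? Two bonds form in this reaction, N7-C4 and N8-C5: `Fc1c(F)c(F)c([N:7]=[N+:2]=[N-:8])c(F)c1F.C1C[CH:5]=[CH:4]O1>>Fc1c(F)c(F)c([N:7]2[N:2]=[N:8][C@H:5]3CCO[C@@H:4]23)c(F)c1F`.

Read the left side with me. You have a chain of three nitrogens, N7, N2 and N8, and N7 is bonded to a benzene ring carrying five fluorine atoms. The other molecule is a ring with one oxygen in it, and its double bond is C4-C5. Which carbon is which? C4 is bonded to the ring oxygen, and C5 is bonded to a ring methylene group. Now read the right side. N7 is bonded to C4, N8 is bonded to C5, and N2 stands between N7 and N8. C4-C5 drops to a single bond, and N7-N2 drops to a single bond. The product is drawn with a double bond between N2 and N8.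

As drawn, from left to right, this step is a 1,3-dipolar cycloaddition of an azide to an alkene.

At the saddle point the reacting atoms form a ring of five atoms. That saddle point and the minima on both sides were optimised at B3LYP-D3(BJ)/def2-SVP. Every other level you meet today is a single point on those geometries. What, then, is open? How high is the barrier at each level? In which direction does each of the other levels differ from the geometry's own level, and by how much? And what happens to the reaction energy? For what comes next, energies are given in electronic energy at B3LYP-D3(BJ)/def2-SVP in the gas phase and a barrier is counted from the separated molecules, unless something else is named.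

Take the basis set first, with the same functional. With B3LYP-D3(BJ)/def2-SVP as the reference, B3LYP-D3(BJ)/def2-TZVP//B3LYP-D3(BJ)/def2-SVP gives a barrier, counted from the separated molecules, that is 3.5 kcal/mol higher, in electronic energy in the gas phase.

Now change the functional and the basis set at once. With B3LYP-D3(BJ)/def2-SVP as the reference, M06-2X/6-311+G(d,p)//B3LYP-D3(BJ)/def2-SVP gives a barrier, counted from the separated molecules, that is 5.7 kcal/mol higher, in electronic energy in the gas phase.

What about a third functional, on the basis set of the first single point? With B3LYP-D3(BJ)/def2-SVP as the reference, ωB97M-V/def2-TZVP//B3LYP-D3(BJ)/def2-SVP gives a barrier, counted from the separated molecules, that is 6.9 kcal/mol higher, in electronic energy in the gas phase.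

You have the differences, so where do the barriers themselves stand? With the saddle point and the minima on both sides kept as optimised at B3LYP-D3(BJ)/def2-SVP, the barrier in electronic energy above the separated molecules in the gas phase comes to 6.1 kcal/mol at B3LYP-D3(BJ)/def2-SVP, 9.6 kcal/mol at B3LYP-D3(BJ)/def2-TZVP, 11.8 kcal/mol at M06-2X/6-311+G(d,p) and 13.0 kcal/mol at ωB97M-V/def2-TZVP.

One quantity is still open: what separates the two sides of the reaction at each level? The geometry's own level gives a -34.6 kcal/mol reaction energy in electronic energy between the separate, relaxed molecules of the two sides at B3LYP-D3(BJ)/def2-SVP in the gas phase. The first single point gives a -27.6 kcal/mol reaction energy in electronic energy between the separate, relaxed molecules of the two sides at B3LYP-D3(BJ)/def2-TZVP//B3LYP-D3(BJ)/def2-SVP in the gas phase. The second single point gives a -38.7 kcal/mol reaction energy in electronic energy between the separate, relaxed molecules of the two sides at M06-2X/6-311+G(d,p)//B3LYP-D3(BJ)/def2-SVP in the gas phase. The third single point closes the series with a -38.2 kcal/mol reaction energy in electronic energy between the separate, relaxed molecules of the two sides at ωB97M-V/def2-TZVP//B3LYP-D3(BJ)/def2-SVP in the gas phase.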